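`C=[C:5](/[CH:1]=[C:2](\N)NC)[CH2:8][NH2:9]`

What can be read off the drawing before any calculation? C2 carries two nitrogen groups, an amino group and a methylamino group, and it is joined to C1 by a double bond. C1 holds one hydrogen and links to C5. C5 carries a methylene end by a double bond, and it is also bonded to C8. C8 is a methylene carbon bearing the amino group whose nitrogen is N9, and one of the two hydrogens on N9 is H9. The reaction as drawn is `C=[C:5](/[CH:1]=[C:2](\N)NC)[CH2:8][NH2:9]>>[NH:9]=[CH2:8].C=[C:5]=[CH:1][CH:2](N)NC`.

What has to happen to these atoms? C2-H9 forms, N9-H9 breaks and C8-C5 breaks. C8-N9 rises to a double bond, C5-C1 rises to a double bond, and C2-C1 drops to a single bond. The pieces that leave are `[CH2:8]=[NH:9]` and `C=[C:5]=[CH:1][CH:2](N)NC`. In the second of these, C5 stands between two double bonds and C2 bears both nitrogen groups. The six atoms H9, N9, C8, C5, C1 and C2 form a ring at the transition state.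

What would one expect from the structures alone? The forecaster reasoned that a hydrogen arriving on C2 would run against the polarity of the double bond there. It expected that cost to push the transition state toward the products. The forecaster also expected an appreciably endothermic step, since a full carbon-carbon bond would have to go. It concluded that the transition state would be late. The forecaster judged the nitrogen-hydrogen bond a more willing giver than the carbon-carbon bond. It expected N9-H9 to change before C2-H9, with the cleavage of C8-C5 completing once the hydrogen had arrived. That would give a path in two stages. The barrier should sit in the usual range for unimolecular fragmentations, somewhat eased by the nitrogen donor.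

A sceptic wants to see all of this tested. What has to be known? The energy along the path, and the state of each changing bond at chosen places on it. What follows is electronic energy at B3LYP-D3(BJ)/def2-SVP in the gas phase wherever nothing else is named, with each barrier counted from the minimum at the reactant end of the path. The bond orders are of Wiberg's kind, in the IAO basis.

The things to look at on the climb are H9, between N9 and C2, and the link from C8 to C5. At 25% of the stretch of the path in which the bonds change the electronic energy at B3LYP-D3(BJ)/def2-SVP in the gas phase is 52.9 kcal/mol above the minimum at the reactant end of the path, with C2-H9 at 1.79 Å (bond order 0.08), N9-H9 at 1.04 Å (0.83), C8-C5 at 2.04 Å (0.69).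

How high is the top of the path? The calculation gives a barrier in electronic energy above the minimum at the reactant end of the path at B3LYP-D3(BJ)/def2-SVP in the gas phase that comes to 72.8 kcal/mol. Beside it stands a barrier in electronic energy above the minimum at the reactant end of the path at ωB97M-V/def2-TZVP//B3LYP-D3(BJ)/def2-SVP in the gas phase that comes to 77.6 kcal/mol. On the height, the blind forecast of 42.0 kcal/mol for the barrier in electronic energy above the minimum at the reactant end of the path at B3LYP-D3(BJ)/def2-SVP in the gas phase lies 30.8 kcal/mol under the calculated value.

Where on the path does that top lie? The transition state comes at 43% of the stretch of the path in which the bonds change. The blind forecast that the transition state would be late does not hold: judged by how far the bond changes have come, the transition state is central.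

Do the three single bonds change together, or one after the other? Each bond needs its own midpoint before anything can be said. C2-H9 is half changed at 43% of the stretch of the path in which the bonds change; N9-H9 is half changed at 42% of that stretch; C8-C5 is half changed at 37% of that stretch. Judged by these midpoints, the forecast that the cleavage of C8-C5 would trail the hydrogen's arrival does not hold: that bond is half changed first. As to the sequence at H9, the blind forecast that N9-H9 would change before C2-H9 along the path stays open: the calculation does not settle it. And for the path as a whole, the forecast that the path would run in two stages does not hold: the path runs in one stage.

What remains is the descent past the top. Where do H9 and the link from C8 to C5 stand there? At 75% of the stretch of the path in which the bonds change the electronic energy at B3LYP-D3(BJ)/def2-SVP in the gas phase is 59.9 kcal/mol above the minimum at the reactant end of the path, with C2-H9 at 1.12 Å (bond order 0.80), N9-H9 at 1.74 Å (0.10), C8-C5 at 2.57 Å (0.06). The point at 75% of that stretch is not the path's end: its energy stands 15.6 kcal/mol above the minimum at the product end of the path. The calculation gives a 44.3 kcal/mol reaction energy in electronic energy between the minima at the two ends of the path at B3LYP-D3(BJ)/def2-SVP in the gas phase.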